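What can be read off the drawings alone? The first partner, `F[C:4](=[CH2:5])[CH:1]=[O:2]`, is a chain of four reacting atoms: O2 is the oxygen of an aldehyde group, C1 is its carbon, C4 carries a fluorine, and C5 is a methylene end. The second partner, `C1[CH:3]=[CH:8]1`, is a three-membered ring whose double bond joins C3 and C8, with one methylene group closing the ring. In the product `F[C:4]1=[CH:1][O:2][C@H:8]2C[C@H:3]2[CH2:5]1` a six-membered ring containing O2 shares the C3-C8 edge with the three-membered ring. Two new bonds are needed: C5-C3 forms, and O2-C8 forms. In the drawing C4-C1 rises to a double bond, while C5-C4, C1-O2 and C3-C8 each drop to a single bond. The reacting atoms form a ring of six atoms at the transition state, and the path treated here is the endo one.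

What would one say without a computer? The forecaster reasoned that the aldehyde oxygen and the fluorine pull electron density out of the four-atom chain. It reasoned that the small ring's double bond would be a reactive partner for such a chain. The forecaster thought that the chain accepts density best at its carbon end, so it expected the carbon-carbon bond to change ahead of the carbon-oxygen bond. A separate charged intermediate was expected to be too unstable without a medium, so the path should run in a single stage. The forecaster argued that opening up the small ring's double bond should release much energy, and that the transition state should therefore come early. The barrier was expected to be of a moderate size.

Two conventions have to be fixed to test any of this. On energies, what follows is electronic energy at B3LYP-D3(BJ)/def2-SVP in the gas phase wherever nothing else is named, with each barrier counted from the complex of the two partners. On bonding, the bond orders are of Wiberg's kind, in the IAO basis.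

Where is the top of the path, and how do the two new contacts stand there? In the calculation, 37% into the stretch of the path in which the bonds change, the electronic energy at B3LYP-D3(BJ)/def2-SVP in the gas phase stands at 10.8 kcal/mol above the complex of the two partners; C5-C3 is 2.14 Å long (bond order 0.37), O2-C8 is 2.26 Å long (0.23). Concerning the position of that point, the blind forecast that the transition state would be early holds: judged by how far the bond changes have come, the transition state is early.

How high is the climb? The path's own level yields a 10.8 kcal/mol barrier in electronic energy above the complex of the two partners at B3LYP-D3(BJ)/def2-SVP in the gas phase. A second level on the same geometries returns a 15.8 kcal/mol barrier in electronic energy above the complex of the two partners at ωB97M-V/def2-TZVP//B3LYP-D3(BJ)/def2-SVP in the gas phase. On the height, the blind forecast of 14.0 kcal/mol for the barrier in electronic energy above the complex of the two partners at B3LYP-D3(BJ)/def2-SVP in the gas phase lies 3.2 kcal/mol over the calculated value.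

Does one of the two new bonds change ahead of the other? The blind forecast that C5-C3 would change before O2-C8 along the path has the numbers leaning in its favour: they put C5-C3 ahead at the transition state, though not by enough on every measure for a firm call.

Is there any halt between the top and the product? The forecast that the path would run in one stage holds: the path runs in one stage.

What remains to look at is the product end, with both new bonds and the energy there: 98% into the stretch of the path in which the bonds change, the electronic energy at B3LYP-D3(BJ)/def2-SVP in the gas phase stands at 35.1 kcal/mol below the complex of the two partners; C5-C3 is 1.55 Å long (bond order 0.97), O2-C8 is 1.56 Å long (0.88).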